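`C/[CH:9]=[NH+:1]\[CH-:2]N.C[CH2:6]C`

How far apart do the two barriers of one saddle point lie, and what margin do I keep for a further step of the same sort?

Start with the drawing, where a methyl group sits on C9, an amino group sits on C2, and two methyl groups sit on C6: `C/[CH:9]=[NH+:1]\[CH-:2]N.C[CH2:6]C>>C[CH2:9][NH:1][CH:2](N)[CH:6](C)C`.

A carbon-carbon bond forms, a carbon-hydrogen bond forms, a carbon-hydrogen bond breaks and a carbon-nitrogen double bond becomes a single bond: this pattern the step shares with the other members of its class, steps that start from two molecules, all from a public data set, all recomputed at one level. The sorting looks at the changing bonds and at which of them share an atom, at nothing beyond in the molecules; the members hold up to 10 non-hydrogen atoms.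

Now to your step. The charged molecule is an open chain in which N1 stands between C9 and C2. N1 bears one hydrogen and a formal positive charge, and it is double-bonded to C9, which also bears one hydrogen. C2 is joined to N1 by a single bond and bears one hydrogen and a formal negative charge. The other molecule is propane: C6 is its central carbon, and H6 is one of the two hydrogens on it.

The C6-H6 bond breaks and the C9-H6 bond forms, while the new C2-C6 bond joins the central carbon of propane to the carbon with the negative charge. C9-N1 drops to a single bond. At the saddle point the reacting atoms C2, C6, H6, C9 and N1 form a ring of five atoms. The product is a neutral molecule: C9 is now the methylene carbon of an ethyl group on N1, and C2 bears an isopropyl group through C6.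

In this class two molecules meet at the saddle point; level, geometries and harmonic frequencies: B3LYP-D3(BJ)/def2-SVP; ideal gases, 298.15 K, 1 atm each; barriers count from the separated molecules. From electronic to Gibbs free energy a barrier adds three changes: zero-point energy, thermal enthalpy, and entropy times minus the temperature. In free energy the barrier of this step reads 37.7 kcal/mol, in electronic energy 28.0 kcal/mol: they differ by the correction, +9.7 kcal/mol. At the saddle point the two partners travel and tumble as one body; the free motion that is lost shows in the entropy term, +11.7 kcal/mol by itself. 64 of this class's steps give a median correction of +9.7 kcal/mol; their middle four fifths span +8.0 kcal/mol to +11.4 kcal/mol; the step told here lies inside that range. With 9.7 kcal/mol added, the electronic barrier met the barrier in free energy within 1.7 kcal/mol in at least four of five counted steps; the same serves for a further step of the class. For this step the sum is 37.7 kcal/mol, the computed barrier 37.7 kcal/mol: a gap of 0.0 kcal/mol, inside the margin.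

How often such an estimate holds was counted on some computed cases of the class; for further cases it may hold less often.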